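I start with what hangs on the atoms that have to react. In `C[C:7]#[C:1]C(F)F` each of the two alkyne carbons carries one group: C7 has a methyl group and C1 has a difluoromethyl group, whose two fluorines sit one atom away from the reacting carbon. In `[CH2:4]=[N+:6]=[N-:8]` the carbon end, C4, has two hydrogens and no carbon group, N6 in the middle has a formal plus charge, and N8 at the far end has a formal minus charge and no group at all. The whole change is drawn as `[CH2:4]=[N+:6]=[N-:8].C[C:7]#[C:1]C(F)F>>C[C:7]1=[C:1](C(F)F)[N:8]=[N:6][CH2:4]1`.

The step drawn here, read from left to right, is a 1,3-dipolar cycloaddition of a diazo compound to an alkyne.

Reading the drawing from left to right, C4-C7 forms and N8-C1 forms, and these two new bonds close a five-membered ring of C7, C1, N8, N6 and C4. C4-N6 drops to a single bond. The triple bond between C7 and C1 is drawn as a double bond in the product, with the methyl group still on C7 and the difluoromethyl group still on C1.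

The saddle point and the minima on both sides were optimised at B3LYP-D3(BJ)/def2-SVP, and each of the other levels below is a single point on those geometries. For someone planning a reaction, the questions are plain ones. How high is this barrier? What number does each of the other levels put on the same saddle point? How far does each of those numbers sit from the one at the geometry's own level?

Energies are given in electronic energy at B3LYP-D3(BJ)/def2-SVP in the gas phase and a barrier is counted from the complex of the two partners, unless something else is named. The starting figure for this step is a 17.8 kcal/mol barrier in electronic energy above the complex of the two partners at B3LYP-D3(BJ)/def2-SVP in the gas phase. A single point on the same structures gives an 18.6 kcal/mol barrier in electronic energy above the complex of the two partners at B3LYP/6-31G(d)//B3LYP-D3(BJ)/def2-SVP in the gas phase. Changing the level again, the calculation arrives at a 16.6 kcal/mol barrier in electronic energy above the complex of the two partners at PBE0-D3(BJ)/def2-SVP//B3LYP-D3(BJ)/def2-SVP in the gas phase. The last level in the series gives a 16.6 kcal/mol barrier in electronic energy above the complex of the two partners at PBE0-D3(BJ)/def2-TZVP//B3LYP-D3(BJ)/def2-SVP in the gas phase.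

What about the product end of the path? For the step as a whole the calculation has a reaction energy that comes to -51.0 kcal/mol in electronic energy between the minima at the two ends of the path at B3LYP-D3(BJ)/def2-SVP in the gas phase. The first single point comes out with a reaction energy that comes to -52.1 kcal/mol in electronic energy between the minima at the two ends of the path at B3LYP/6-31G(d)//B3LYP-D3(BJ)/def2-SVP in the gas phase. The next one has a reaction energy that comes to -60.2 kcal/mol in electronic energy between the minima at the two ends of the path at PBE0-D3(BJ)/def2-SVP//B3LYP-D3(BJ)/def2-SVP in the gas phase. The series closes with a reaction energy that comes to -57.8 kcal/mol in electronic energy between the minima at the two ends of the path at PBE0-D3(BJ)/def2-TZVP//B3LYP-D3(BJ)/def2-SVP in the gas phase.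

Back to the barrier, and to the distance of each level from the geometry's own, in the same order. To begin with, going from B3LYP-D3(BJ)/def2-SVP to B3LYP/6-31G(d)//B3LYP-D3(BJ)/def2-SVP, in electronic energy in the gas phase, moves the barrier, counted from the complex of the two partners, by 0.8 kcal/mol: the two values count as about the same. Next in line, going from B3LYP-D3(BJ)/def2-SVP to PBE0-D3(BJ)/def2-SVP//B3LYP-D3(BJ)/def2-SVP, in electronic energy in the gas phase, lowers the barrier, counted from the complex of the two partners, by 1.2 kcal/mol. Finally, going from B3LYP-D3(BJ)/def2-SVP to PBE0-D3(BJ)/def2-TZVP//B3LYP-D3(BJ)/def2-SVP, in electronic energy in the gas phase, lowers the barrier, counted from the complex of the two partners, by 1.2 kcal/mol.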